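`COc1ccc([C:5](=O)[O:8]/[CH:3]=[CH:6]\[CH:1]=[N:2]\C)cc1>>COc1ccc([C:5](=O)[N:2](C)/[CH:1]=[CH:6]\[CH:3]=[O:8])cc1`

`C[Si](C)(C)C[C:5](=O)[O:8]/[CH:3]=[CH:6]\[CH:1]=[N:2]\C>>C[Si](C)(C)C[C:5](=O)[N:2](C)/[CH:1]=[CH:6]\[CH:3]=[O:8]`

The pair shown is made of two reactions of a single class: from left to right as drawn, a 1,5-shift of an acyl group from oxygen to nitrogen each time.

The 4-methoxyphenyl member and the (trimethylsilyl)methyl member are built on the same chain of atoms: O8, C3, C6, C1 and N2 in a row, with a methyl group on N2. Both also carry the same acyl carbon, C5, with its carbonyl oxygen. Read each drawing as a synthetic chemist reads a scheme, from what goes in to what comes out. On the left-hand side of each reaction stands an ester: C5 is bonded to O8, and the chain that starts at O8 ends in an imine at N2. On the right-hand side stands an amide, with C5 bonded to N2, and the other end of the chain is now an aldehyde, with O8 as its oxygen on C3. Comparing the two sides, N2-C5 is the new bond, and O8-C5 is lost. Along the chain, C3-O8 rises to a double bond and C1-C6 rises to a double bond. N2-C1 drops to a single bond and C6-C3 drops to a single bond. The one group changed between the members sits directly on C5, an atom whose bonds change, on both sides of the arrow. In the 4-methoxyphenyl member that group is a benzene ring joined to C5 through one ring carbon, with a methoxy group para to C5. In the (trimethylsilyl)methyl member it is a methylene carbon joined to C5, and that carbon bears a trimethylsilyl group.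

Neither the level nor the medium changes: each number is a reaction energy at B3LYP-D3(BJ)/def2-SVP in the gas phase; structures are not part of the comparison: reactants and products are those of B3LYP-D3(BJ)/def2-SVP, and so are the harmonic frequencies; a difference of 1.0 kcal/mol or less is too close to call; above that, the lower reaction energy is the more negative or less positive one; right-hand side less left-hand side, taken between the reactant and the product, each at its lowest located minimum: that is either member's reaction energy; free energy is meant at 298.15 K, with each molecule as an ideal gas at 1 atm.

In electronic energy the 4-methoxyphenyl member shows a reaction energy of -6.9 kcal/mol, the (trimethylsilyl)methyl member one of -6.1 kcal/mol, 0.8 kcal/mol from each other: no lower member is named.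

The 4-methoxyphenyl member's reaction energy in free energy amounts to -6.0 kcal/mol, the (trimethylsilyl)methyl member's to -4.3 kcal/mol; the difference comes to 1.7 kcal/mol, and the lower value belongs to the 4-methoxyphenyl member.

On paper, the (trimethylsilyl)methyl member's reaction forwards and the 4-methoxyphenyl member's backwards add up to an exchange, whose energy is the (trimethylsilyl)methyl member's reaction energy less the 4-methoxyphenyl member's.

The step from electronic energy to free energy changes the reaction energy of the 4-methoxyphenyl member by +0.9 kcal/mol and that of the (trimethylsilyl)methyl member by +1.8 kcal/mol; the difference was +0.8 kcal/mol and becomes +1.7 kcal/mol: a change of 0.9 kcal/mol.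

In this class, where 168 pairs of 147 reactions are counted, 0.6 kcal/mol is the median size of a difference's change, 1.5 kcal/mol that of a reaction energy's shift; in eight pairs out of ten the change is 1.1 kcal/mol or less; a lower member is named in electronic energy in 107 pairs; in free energy that member stays lower in 98, gives way in none, and the call is too close in 9; this pair was itself counted.

If the pair is a new one of this class, take the difference as it stands in electronic energy and use that value in free energy: eight pairs out of ten stay within 1.1 kcal/mol; the ranking is kept in 98 of 107 ranked pairs; single reaction energies are shifted at least twice as much, 1.5 kcal/mol against 0.6 kcal/mol in the median; the counts compare one setting with the other and give no verdict on the harmonic treatment.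

For this pair the rule is off by 0.9 kcal/mol, a miss within the 1.1 kcal/mol that covers eight pairs in ten; the call is too close in electronic energy; in free energy the lower reaction energy belongs to the 4-methoxyphenyl member.

How often such an estimate holds was counted on some computed cases of the class; for further cases it may hold less often.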